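The bonds to track in `c1ccc(-[n:1]2[n:3][n:7][c:8](-c3ccoc3)[n:4]2)cc1>>c1ccc([N-:1][N+:4]#[C:8]c2ccoc2)cc1.[N:3]#[N:7]` are four: C8-N7 and N1-N3 break, and C8-N4 and N3-N7 end up as the triple bonds drawn on the product side. Nothing forms as drawn, which keeps the bookkeeping simple: this is a fragmentation, one molecule in and two out.

Start from the reactant, `c1ccc(-[n:1]2[n:3][n:7][c:8](-c3ccoc3)[n:4]2)cc1`. It is a tetrazole, a five-membered ring of four nitrogens and one carbon. Walking round the ring: N1 carries the phenyl group and is bonded to N3 and N4, N3 is bonded to N7, N7 to C8, and C8 to N4, and N4 links back to N1. C8 carries the furan ring.

Cut C8-N7 and N1-N3 and the atoms N3 and N7 are bonded only to each other, so that pair leaves as dinitrogen, `[N:3]#[N:7]`. The other three ring atoms stay as a chain, N1 to N4 to C8: `c1ccc([N-:1][N+:4]#[C:8]c2ccoc2)cc1`. As drawn this is a nitrile imine, with a formal negative charge on N1 and a formal positive charge on N4, neighbours in the chain, and a triple bond between N4 and C8. Neither the phenyl group nor the furan ring has a bond that changes in the drawing; each stays attached, the phenyl group at N1 and the furan ring at C8.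

How high is the barrier between the ring and these two fragments?

No structure was relaxed in a solvent: each number there rests on single points at the gas-phase geometries and is set against the gas phase; energies are electronic, at B3LYP-D3(BJ)/def2-SVP, the barrier counted from the minimum at the reactant end of the path; 0.5 kcal/mol or less counts as about the same.

For this fragmentation the calculation finds a barrier of 39.0 kcal/mol in the gas phase.

For acetonitrile, the conductor-like model raises the barrier by 1.2 kcal/mol; SMD raises it by 2.1 kcal/mol.

For toluene, the conductor-like model raises the barrier by 0.7 kcal/mol; SMD raises it by 1.6 kcal/mol.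

In the conductor-like model the barrier comes out about the same in acetonitrile and in toluene: 0.5 kcal/mol apart.

Charges are IAO charges.

The labelled atoms are N1, N3, N7, C8 and N4, the ring atoms of the tetrazole as drawn; at them C8-N7 and N1-N3 break, and C8-N4 and N3-N7 are drawn as triple bonds in the products.

At the transition state the labelled atoms bear 0.48 e less charge, signs aside, than at the reactant end of the path.

Of every 100 steps computed alike whose labelled atoms bear over 0.10 e less charge, signs aside, at the transition state, acetonitrile in the conductor-like model lowers the barrier in 31, leaves it about the same in 35 and raises it in 34: this step is one of the 34 with the higher barrier; in SMD acetonitrile raises this step's barrier.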